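`[CH2:9]=[N+:4]=[N-:8].COC[C:3]#[CH:7]>>COC[C:3]1=[CH:7][CH2:9][N:4]=[N:8]1`

`C[CH:9]=[N+:4]=[N-:8].COC[C:3]#[CH:7]>>COC[C:3]1=[CH:7][C@H:9](C)[N:4]=[N:8]1`

As drawn, from left to right, either reaction is a 1,3-dipolar cycloaddition of a diazo compound to an alkyne.

The single change between the two structures lies on C9, the carbon end of the diazo compound: in the hydrogen member C9 carries two hydrogens, and in the methyl member a methyl group replaces one of them. This group sits directly on an atom of a new bond. The hydrogen member starts from diazomethane and the methyl member from diazoethane, each with the chain of C9, N4 and N8, a formal positive charge on N4 and a formal negative charge on N8. Their common partner is methyl propargyl ether, a terminal alkyne with C7 bearing hydrogen and C3 bearing the methoxymethyl group. In both reactions C9-C7 forms and N8-C3 forms, C9-N4 drops to a single bond, and C7-C3 drops to a double bond. Each product is a five-membered ring of C3, C7, C9, N4 and N8, and the methyl group stays on C9 in the methyl member's product.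

A barrier means, for both members, the height above the separated molecules; the numbers compared are electronic energies in the gas phase; a gap is called only where it is larger than 1.0 kcal/mol; each structure is the one optimised at B3LYP-D3(BJ)/def2-SVP, whatever the level of its energy. At B3LYP-D3(BJ)/def2-SVP the barrier is 11.3 kcal/mol for the hydrogen member and 9.1 kcal/mol for the methyl member: the methyl member has the lower barrier, by 2.2 kcal/mol. At B3LYP-D3(BJ)/def2-TZVP, the hydrogen member has a barrier of 13.2 kcal/mol and the methyl member one of 11.0 kcal/mol; the gap is 2.2 kcal/mol, and the lower barrier is the methyl member's. The barriers move by +1.9 kcal/mol for the hydrogen member and by +1.9 kcal/mol for the methyl member between B3LYP-D3(BJ)/def2-SVP and B3LYP-D3(BJ)/def2-TZVP: taken as the methyl member's barrier less the hydrogen member's, the gap is -2.2 kcal/mol before the change and after, the same to the tenth. Taking the counted pairs of the class together, 560 pairs of 484 reactions, the sizes of the moves have these medians: 2.5 kcal/mol for a barrier, 0.4 kcal/mol for a gap; for eight of ten gaps the move is 1.0 kcal/mol or less; the order that is called at B3LYP-D3(BJ)/def2-SVP, in 403 pairs, stands at B3LYP-D3(BJ)/def2-TZVP in 353, is turned round in 1 and is too close to call in 49; the class's count takes in this pair too. When a further pair of the class is taken up, the gap at B3LYP-D3(BJ)/def2-TZVP is estimated as the gap at B3LYP-D3(BJ)/def2-SVP, plus or minus 1.0 kcal/mol in eight cases of ten; a barrier by itself moves by 2.5 kcal/mol in the median, at least twice as far as a gap (0.4 kcal/mol); the 1.0 kcal/mol comes from the spread of the gaps' moves and says nothing of the error of either level. This pair's own move of the gap, 0.0 kcal/mol, lies within the 1.0 kcal/mol that covers eight cases of ten; the methyl member has the lower barrier at B3LYP-D3(BJ)/def2-SVP and at B3LYP-D3(BJ)/def2-TZVP alike: the order holds.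

How often such an estimate holds was counted on some computed cases of the class; for further cases it may hold less often.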